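`Cl[C:4](=[CH2:3])[CH:8]=[O:5].C1C[CH:6]=[CH:2]O1`

The ring of atoms in which the bonds change has six members at the saddle point: C3, C4, C8, O5, C2 and C6. The reaction as drawn is `Cl[C:4](=[CH2:3])[CH:8]=[O:5].C1C[CH:6]=[CH:2]O1>>Cl[C:4]1=[CH:8][O:5][C@@H:2]2OCC[C@@H:6]2[CH2:3]1`. The step drawn here, read from left to right, is a hetero-Diels-Alder reaction of a heterodiene with an alkene. The heterodiene `[CH2:3]=[C:4](Cl)[CH:8]=[O:5]` is an unsaturated aldehyde: C3 is a terminal methylene carbon doubly bonded to C4, C4 carries the chlorine and is joined to C8, and C8, the aldehyde carbon with its hydrogen, is doubly bonded to O5. The alkene `[CH:6]1=[CH:2]OCC1` is a five-membered ring with one oxygen; its double bond joins C2, which carries that ring oxygen, to C6, which carries a ring methylene group. Two bonds form, C3-C6 and O5-C2. In the same step C3-C4, C8-O5 and C6-C2 each drop to a single bond, and C4-C8 rises to a double bond. The product `Cl[C:4]1=[CH:8][O:5][C@@H:2]2OCC[C@@H:6]2[CH2:3]1` has a new six-membered ring that holds O5 and shares C6-C2 with the five-membered ring; C2 now bears two oxygens, and C6 bears C3. In this class two molecules meet at the saddle point; level, geometries and harmonic frequencies: B3LYP-D3(BJ)/def2-SVP, gas phase; both barriers count from the separated molecules. Zero-point energy is what a molecule's vibrations keep at absolute zero; a barrier takes in its change from starting point to saddle point. This step has an electronic barrier of 6.5 kcal/mol; with zero-point energy it stands at 8.8 kcal/mol: a correction of +2.3 kcal/mol. Four in five of 153 counted steps of the class show a correction from +1.4 kcal/mol to +2.0 kcal/mol, median +1.7 kcal/mol; this step's correction lies over that range. On a further step of the class add 1.7 kcal/mol to the electronic barrier and keep a margin of 0.3 kcal/mol: that held in at least four of five counted steps. Tried on this step: 6.5 kcal/mol and 1.7 kcal/mol add up to 8.2 kcal/mol; the calculation gives 8.8 kcal/mol: 0.6 kcal/mol off, outside the margin. On the same geometries the more reliable ωB97M-V/def2-TZVP gives this step an electronic barrier of 14.6 kcal/mol.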